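What happens to the atoms in this sulfilimine step, what number goes with it, and what margin does that number need?

Read the drawing with me: `C[S@:3]([CH2:8][CH3:9])=[N:4]S(=O)(=O)c1ccccc1>>[CH2:9]=[CH2:8].C[S:3][NH:4]S(=O)(=O)c1ccccc1`. The left side is a single molecule. Its sulfur, S3, carries a methyl group, an ethyl group and a nitrogen, N4, drawn with a double bond to S3. The ethyl group is attached through its methylene carbon, C8, and its terminal carbon, C9, bears the hydrogen H9. N4 also carries a benzenesulfonyl group.

As drawn, from left to right, this step is a syn elimination of a sulfilimine over five centres, the nitrogen taking the beta hydrogen, giving an alkene and a sulfenamide.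

The right side holds two molecules. One is ethene, `[CH2:9]=[CH2:8]`, built on C8 and C9. The other is the sulfenamide `C[S:3][NH:4]S(=O)(=O)c1ccccc1`, in which S3 has two neighbours, the methyl group and N4, while N4 is bonded to S3, the former H9 and the sulfur of the benzenesulfonyl group. New on the product side is H9-N4, as H9 passes from C9 to N4. H9-C9 breaks, and C8-S3 breaks. C9-C8 rises to a double bond. The sulfur-nitrogen bond, drawn double on the left, is drawn single on the right.

A reaction energy is the difference between the separate, relaxed molecules of the two sides; both levels are run on one set of geometries, from B3LYP-D3(BJ)/def2-SVP; the energies are electronic, in the gas phase. The reaction energy of this step is 4.5 kcal/mol at M06-2X/def2-TZVP, 5.5 kcal/mol at ωB97M-V/def2-TZVP; that is a shift of +1.0 kcal/mol. Over 39 counted steps of this class, the shift has its median at +1.1 kcal/mol; +0.5 kcal/mol to +1.5 kcal/mol holds eight of ten; this step, one of those counted, lies inside that span. Given a further step of the class, the reaction energy at ωB97M-V/def2-TZVP is estimated as the one at M06-2X/def2-TZVP plus 1.1 kcal/mol, usually to within 0.6 kcal/mol, that span's farthest reach from its median; the margin is on the shift between the two levels alone, not on how accurate either level is. For this step the rule yields 4.5 kcal/mol plus 1.1 kcal/mol, that is 5.6 kcal/mol; the calculation at ωB97M-V/def2-TZVP has 5.5 kcal/mol; the difference, 0.1 kcal/mol, is inside the margin.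

How often such an estimate holds was counted on some computed cases of the class; for further cases it may hold less often.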